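`CC(C)/[CH:6]=[S+:9]/[O-:1].CC(C)(C)[C:4]#[CH:2]>>CC(C)[C@H:6]1[S:9][O:1][C:4](C(C)(C)C)=[CH:2]1` is the tert-butyl member and `CC(C)/[CH:6]=[S+:9]/[O-:1].Fc1cccc([C:4]#[CH:2])c1>>CC(C)[C@H:6]1[S:9][O:1][C:4](c2cccc(F)c2)=[CH:2]1` is the 3-fluorophenyl member. The pair shown is made of two reactions of a single class: each time, from left to right as drawn, a 1,3-dipolar cycloaddition of a sulfine (a thiocarbonyl oxide) to an alkyne.

Both reactions start from one and the same sulfine, in which an isopropyl group and a hydrogen stand on C6, C6 is double-bonded to S9, and S9 carries O1, with a formal positive charge on S9 and a formal negative charge on O1. Its partner on the left-hand side is a terminal alkyne, with a triple bond C2-C4 and a hydrogen on C2. The right-hand side of each reaction is a single molecule, a five-membered ring that runs through C6, S9, O1, C4 and C2 in that order. Two bonds stand there that the left-hand side lacks: C6-C2 and O1-C4. C6-S9 drops to a single bond. C2-C4 is a double bond on the right-hand side, and the formal charges on S9 and O1 are gone. As drawn, no pair of atoms loses its connection.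

One group separates the members: the tert-butyl member has a tert-butyl group where the 3-fluorophenyl member has a 3-fluorophenyl group. On the left-hand side this group stands on C4, one end of the triple bond. On the right-hand side it stands on C4 as a ring carbon, bonded to O1 and C2. In both members, on both sides, the group is therefore attached directly to an atom whose bonds change. The fluorine of the 3-fluorophenyl member stands at the meta position of the benzene ring, further off from C4.

The structures of reactants and products were optimised once, at B3LYP-D3(BJ)/def2-SVP, and both levels use them; both reaction energies are defined alike: the difference between the separate, relaxed molecules of the two sides, with the left-hand side subtracted; the reaction energies compared are electronic ones, for the gas phase; lower means further towards the negative; at 1.0 kcal/mol or less apart, two reaction energies are too close to call.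

The tert-butyl member has a reaction energy of -68.4 kcal/mol at B3LYP-D3(BJ)/def2-SVP, the 3-fluorophenyl member one of -67.3 kcal/mol; the difference comes to 1.1 kcal/mol, and the lower value belongs to the tert-butyl member.

Taken at ωB97M-V/def2-TZVP, the reaction energy is -55.2 kcal/mol in the tert-butyl member's case and -54.3 kcal/mol in the 3-fluorophenyl member's, 0.9 kcal/mol from each other: no lower member is named.

The 3-fluorophenyl member's reaction energy less the tert-butyl member's equals the energy of an exchange on paper, in which the 3-fluorophenyl member's reaction runs forwards and the tert-butyl member's backwards.

The tert-butyl member's reaction energy shifts by +13.2 kcal/mol between B3LYP-D3(BJ)/def2-SVP and ωB97M-V/def2-TZVP; the 3-fluorophenyl member's shifts by +13.0 kcal/mol; that takes the difference from +1.1 kcal/mol to +0.9 kcal/mol: a change of 0.2 kcal/mol.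

Within the class (617 counted pairs from 500 reactions), the median shift of a reaction energy is 11.7 kcal/mol in size, the median change of a difference 0.6 kcal/mol; eight in ten differences change by 1.9 kcal/mol or less; a lower member is named at B3LYP-D3(BJ)/def2-SVP in 470 pairs; at ωB97M-V/def2-TZVP that member stays lower in 400, gives way in none, and the call is too close in 70; this pair was itself counted for the class.

Given a further pair from this class, estimate the difference at ωB97M-V/def2-TZVP by the one at B3LYP-D3(BJ)/def2-SVP; eight times out of ten the two lie within 1.9 kcal/mol; of the 470 ranked pairs the ranking survives in 400; a difference changes by 0.6 kcal/mol in the median, a reaction energy on its own shifts by 11.7 kcal/mol: at least twice as much; the accuracy of either level is not what these counts test.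

For this pair the rule is off by 0.2 kcal/mol, a miss within the 1.9 kcal/mol that covers eight pairs in ten; the tert-butyl member lies lower at B3LYP-D3(BJ)/def2-SVP, while at ωB97M-V/def2-TZVP no lower member can be named.

How often such an estimate holds was counted on some computed cases of the class; for further cases it may hold less often.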